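Two computed rearrangements are taken up side by side: `C[n:11]1c(N)[cH:10][cH:1][cH:13]1>>C[N:11]1[C+](N)[CH:10]=[C-:1][CH2:13]1` and `C[C@H:6]([OH:9])[C:3](O)(O)[O:5]O>>C[C@@H:6]([O:5]O)[C:3](O)(O)[OH:9]`. Does the gap between the barrier of the carbon-to-carbon hydrogen transfer in the aminopyrrole and the barrier of the hydroxyl-hydroperoxy exchange in the acyclic peroxide stay where it is on going from electronic energy to free energy?

The first reaction starts from `C[n:11]1c(N)[cH:10][cH:1][cH:13]1`, a pyrrole. Its ring has five members: the nitrogen N11, an unlabelled carbon, C10, C1 and C13, with C13 joined back to N11. N11 carries a methyl group, and the unlabelled ring carbon next to it carries an amino group. C10, C1 and C13 each carry one hydrogen; the one on C1 is H1. What the drawing asks of this molecule is short to state. C1-H1 breaks and C13-H1 forms, which places the hydrogen on the neighbouring ring carbon. The product `C[N:11]1[C+](N)[CH:10]=[C-:1][CH2:13]1` keeps the five-membered ring and both substituents. C13 is now a methylene carbon between N11 and C1. C1 has no hydrogen and is drawn with a negative formal charge, and the carbon that bears the amino group is drawn with a positive one. Between them stands C10, joined to C1 by a bond drawn double. The bonds from C13 to its two ring neighbours are drawn single. At the saddle point three of the five named atoms form a ring, and a bond that changes lies outside it.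

The second reaction starts from `C[C@H:6]([OH:9])[C:3](O)(O)[O:5]O`, an open chain of three carbons. One chain end is a methyl group. The middle carbon, C6, is drawn as a stereocentre and carries one hydrogen and the hydroxyl group of O9. The other end, C3, carries two unlabelled hydroxyl groups and, through O5, a hydroperoxy group. Four bonds are at stake, all of them between carbon and oxygen. C3-O5 breaks and C6-O9 breaks; C6-O5 forms and C3-O9 forms. The two oxygen groups trade carbons: in `C[C@@H:6]([O:5]O)[C:3](O)(O)[OH:9]` the hydroperoxy group stands on C6, and C3 holds three hydroxyl groups, one of them that of O9. O5 keeps its bond to the outer oxygen, O9 keeps its hydrogen, and the carbon-carbon bond between the two reacting carbons stays in place. At the saddle point the reacting atoms form a ring of four atoms.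

Read off the drawings, the two cases share several features. Each is an isomerisation: every atom of the reactant is found again in the product. In each, what migrates travels between two carbons that are bonded to one another. The unlike features are many. One molecule is a ring with two nitrogens, the other a chain with five oxygens. One bond forms and one breaks in the pyrrole; two form and two break in the peroxide. The pyrrole product is drawn with a pair of formal charges, the peroxide product with none. Every hydrogen of the peroxide stays on the atom that held it at the start, whereas one hydrogen of the pyrrole changes its carbon. Taken from the lists of changing bonds, in the first reaction a hydrogen is among the atoms whose bonds form or break, in the second reaction none is; both start from one molecule and end as one.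

All barriers here stand at ωB97M-V/def2-TZVP on geometries from B3LYP-D3(BJ)/def2-SVP in the gas phase; each barrier is counted from the minimum at the reactant end of the path. Zero-point and thermal terms come from a frequency calculation at B3LYP-D3(BJ)/def2-SVP, at 298.15 K. From electronic energy to free energy, the first reaction's barrier in kcal/mol reads 68.1 (electronic energy), 64.9 (zero-point energy added), 64.8 (enthalpy), 65.1 (free energy, harmonic, 1 atm), 65.1 (free energy, low modes after Grimme, 1 M). The second reaction's barrier in kcal/mol: electronic energy 70.9; with zero-point energy 68.1; enthalpy 67.9; free energy (harmonic, 1 atm) 68.5; free energy (low modes after Grimme, 1 M) 68.3. From 1 atm to 1 M neither free-energy barrier moves: in each reaction one species becomes one saddle point. Apart from the standard state, the last step moves the first reaction's barrier by 0.0 and the second's by -0.2 kcal/mol: the low modes' treatment after Grimme.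

For the migrating ring hydrogen and for the oxygen exchange in turn, the calculation finds that zero-point energy shifts the first reaction's barrier by -3.2 and the second's by -2.8 kcal/mol: the two steps are about the same. Each reactant is drawn with eight bonds to hydrogen, and the first reaction has eight modes above 2,500 cm-1 in the reactant and seven at the saddle point; the second has eight and eight; in both the first count equals the number of bonds to hydrogen atoms. On the side of the bonds to hydrogen and on the side of everything else, of the two zero-point steps the modes above 2,500 cm-1 give -4.6 in the first reaction and -1.3 kcal/mol in the second, 3.3 kcal/mol apart, the lower in the first reaction; all other modes together give +1.4 in the first and -1.5 kcal/mol in the second. Set against other pairs of a hydrogen transfer and a heavy-atom exchange, this pair's two zero-point steps are about the same; in 79 of 100 pairs of this kind the zero-point step is the lower where a hydrogen is among the atoms whose bonds form or break. Hydrogen transfers between two carbons, like the one in the pyrrole ring, form a computed family of their own: among the 830 reactions from one molecule, where a hydrogen goes from carbon to carbon, the zero-point step has a median of -3.7 and its first and last tenth at -5.2 and -2.7 kcal/mol: the first reaction's, -3.2 kcal/mol, lies between these two tenths. For the four-atom exchange in the peroxide, -2.8 kcal/mol is the second reaction's zero-point step; the 2,894 reactions from one molecule with no hydrogen among the atoms whose bonds form or break, whose changing bonds close a ring of four, have a median of -1.9, with the first tenth at -3.3 and the last at -0.8 kcal/mol: it lies between the two tenths. Back to the opening question on the ring hydrogen transfer and the oxygen exchange: the first reaction's barrier less the second's is -2.8 kcal/mol in electronic energy and -3.2 kcal/mol in free energy (low modes after Grimme, 1 M): the gap moves by no more than 1.0 kcal/mol.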